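The bonds at stake carry their labels in `CO[C:5]1=[CH:4][C:9](=O)[C@H:3]1OC(C)=O>>CO/[C:5]([CH:4]=[C:9]=O)=[CH:3]\OC(C)=O`. C9-C3 breaks, and no new bond forms between atoms that were apart. C9-C4 rises to a double bond, C5-C3 rises to a double bond, and C4-C5 drops to a single bond. Read from the left, the reactant has a four-membered ring of C3, C4, C5 and C9: C9 bears the carbonyl oxygen, C5 the methoxy group, and C3 the acetoxy group and one hydrogen. Read from the right, the ring is gone, and an open chain runs from C3 through C5 and C4 to C9, which keeps its oxygen and stands between two double bonds. The step drawn here, read from left to right, is an electrocyclic ring opening of a cyclobutenone to a vinylketene.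

The geometries come from one level: the saddle point and the minima on both sides were optimised at B3LYP-D3(BJ)/def2-SVP, and every other level in this account is a single point on those geometries. How high does the barrier stand at each level, and how far does the number differ from one level to the next? What does the reaction energy come to? Unless something else is named, an energy here is an electronic energy at B3LYP-D3(BJ)/def2-SVP in the gas phase, and a barrier is counted from the reactant at its lowest located minimum.

Three single-point levels stand beside the geometry's own, and the shifts come ahead of the barriers. Among the single points, in electronic energy in the gas phase, the change from B3LYP-D3(BJ)/def2-SVP to M06-2X/6-31G(d)//B3LYP-D3(BJ)/def2-SVP raises the barrier, counted from the reactant at its lowest located minimum, by 4.1 kcal/mol. Next in line, in electronic energy in the gas phase, the change from B3LYP-D3(BJ)/def2-SVP to PBE0-D3(BJ)/def2-TZVP//B3LYP-D3(BJ)/def2-SVP raises the barrier, counted from the reactant at its lowest located minimum, by 2.0 kcal/mol. The third single point completes the set: in electronic energy in the gas phase, the change from B3LYP-D3(BJ)/def2-SVP to ωB97M-V/def2-TZVP//B3LYP-D3(BJ)/def2-SVP raises the barrier, counted from the reactant at its lowest located minimum, by 4.0 kcal/mol. With the shifts in place, the barriers themselves can be set down in the same order of levels. In the calculation, keeping the structures of the saddle point and of the minima on both sides as B3LYP-D3(BJ)/def2-SVP gave them, the barrier in electronic energy above the reactant at its lowest located minimum in the gas phase is 21.9 kcal/mol at B3LYP-D3(BJ)/def2-SVP, 25.9 kcal/mol at M06-2X/6-31G(d), 23.9 kcal/mol at PBE0-D3(BJ)/def2-TZVP and 25.9 kcal/mol at ωB97M-V/def2-TZVP.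

Now the reaction energies. The geometry's own level returns a reaction energy of 2.9 kcal/mol in electronic energy between the separate, relaxed molecules of the two sides at B3LYP-D3(BJ)/def2-SVP in the gas phase. The single points return a reaction energy of 6.2 kcal/mol in electronic energy between the separate, relaxed molecules of the two sides at M06-2X/6-31G(d)//B3LYP-D3(BJ)/def2-SVP in the gas phase and a reaction energy of 8.3 kcal/mol in electronic energy between the separate, relaxed molecules of the two sides at PBE0-D3(BJ)/def2-TZVP//B3LYP-D3(BJ)/def2-SVP in the gas phase. The remaining single point returns a reaction energy of 7.2 kcal/mol in electronic energy between the separate, relaxed molecules of the two sides at ωB97M-V/def2-TZVP//B3LYP-D3(BJ)/def2-SVP in the gas phase.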